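`[Au+:1]<-1(<-[C:3]2N(CCN2c2c(cc(cc2C)C)C)c2c(cc(C)cc2C)C)<-[C:5](#[C:4]1C)c1cc(-c2nnn(c2)-c2cc(cc(c2)OC)OC)ccc1[NH2:2]`

Start with what stays the same on both sides of this step: the bond Au1-C3, the triazole with its dimethoxyphenyl ring, and the arene that carries N2 and C5. You asked how much it costs the amine to reach the alkyne, and the answer begins with the drawing.

`[Au+:1]<-1(<-[C:3]2N(CCN2c2c(cc(cc2C)C)C)c2c(cc(C)cc2C)C)<-[C:5](#[C:4]1C)c1cc(-c2nnn(c2)-c2cc(cc(c2)OC)OC)ccc1[NH2:2]>>[Au:1]([C:5]1c2c([NH2+:2][C:4]=1C)ccc(c2)-c1nnn(-c2cc(cc(c2)OC)OC)c1)<-[C:3]1N(c2c(C)cc(C)cc2C)CCN1c1c(cc(cc1C)C)C`

What happens here is the attack of an ortho heteroatom on an aryl alkyne bound to gold. In the starting complex Au1 carries a dimesityl imidazolidinylidene carbene, and beside it the alkyne C5-C4 sits side-on on the metal, with the arene on C5, a methyl group on C4, and N2 as an amine on the ring carbon next to the one holding C5. Both geometries and energies were taken from OrbMol v2, a neural network potential. As drawn, C4-N2 forms while Au1-C4 breaks. The new ring in the end drawing holds N2, C4, C5 and the arene carbons bearing N2 and C5, and Au1 sits on C5. The complex is a cation with one charge, taken without a counterion.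

The forecaster had the drawing, the kind of step, the method and a note on the starting form, but no number. The forecaster took the saturated carbene for a strong donor that left the metal a linear, only moderately electrophilic cation, and gave the crowding around gold little direct part in the attack. It reasoned that gold had to slip from its side-on hold towards a single bond to C5, which moved positive charge onto C4, where the methyl group helped stabilise it at a slight cost in hindrance. It judged the amine N2 a modest nucleophile, its electrons shared with the ring and drawn on a little further by the triazole para to it. It also judged that bending the rigid alkyne into the endo closure was costly, which pointed to a moderate barrier. It reasoned that forming the new sigma bond and a strong vinyl to gold bond paid well, but that with no base to take a proton the charge stayed on an ammonium-like nitrogen and the new ring lacked full aromaticity, which left the step only mildly downhill. With so little net energy change and a constrained ring, the forecaster placed the saddle point at the centre of the path or slightly early.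

OrbMol v2 was fitted to ωB97M-V/def2-TZVPD; a small network taught at this level on like steps corrected its electronic energies. The electronic energies hold no zero-point energy. The zero is the first minimum, in gas-phase electronic energy. The step has to cross a 14.4 kcal/mol barrier. The path started from a single initial conformer. On the barrier the forecaster offered 14.0 kcal/mol, which is 0.4 kcal/mol too low. The step ends 5.1 kcal/mol below its start, leaving 19.5 kcal/mol for the reverse step. The guess for the end minus the start, -5.0 kcal/mol, turned out 0.1 kcal/mol too high.

Now follow the atoms. C4-N2 goes from 2.30 Å at the top of the barrier to 1.52 Å in the final form. On C4-N2 in the transition structure the forecaster said 2.00 Å, which is 0.30 Å too short. In the starting form Au1-C4 is 2.24 Å, at the top of the barrier 2.71 Å, in the final form 3.06 Å. On Au1-C4 at the transition state the forecaster gave 2.75 Å, which is 0.04 Å too long. Au1-C5 passes from 2.24 Å in the starting form to 2.08 Å at the top of the barrier and to 2.04 Å in the final form. In the starting form the angle Au1-C5-C4 is 74°, at the top of the barrier 106°, in the final form 129°. At the top of the barrier C5-C4 comes to 1.26 Å; it is 1.23 Å in the starting form and 1.33 Å in the final form. In the starting form Au1-C3 is 2.04 Å, at the top of the barrier 2.03 Å, in the final form 2.04 Å. The angle C3-Au1-C5 is 176° at the top of the barrier and 175° in the final form. Just this one step of the cycle was calculated.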